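The forecaster saw the structures, the bonds that change, the level and the medium, and it saw no energy, no length and no charge from the calculation. The reaction in question is `C=C/[CH:3]=[N+:5](\C)[CH2-:2].CCOC[C:8]#[CH:4]>>C=C[C@H:3]1[N:5](C)[CH2:2][C:8](COCC)=[CH:4]1`. As drawn, from left to right, this step is a 1,3-dipolar cycloaddition of an azomethine ylide to an alkyne. Partner A is `C=C/[CH:3]=[N+:5](/[CH2-:2])C`, which bears C2, C3 and N5, and partner B is `[CH:4]#[C:8]COCC`, which bears C4 and C8.

In partner A, N5 carries a methyl group and the formal positive charge, C2 is a methylene end with the formal negative charge, and C3 is the end that bears the vinyl group. In partner B, C8 carries the ethoxymethyl group and C4 carries a hydrogen. Two bonds form, C3-C4 and C2-C8, and they close a ring of five atoms that holds N5. C3-N5 drops to a single bond, and C4-C8 is drawn as a double bond in the product.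

The forecaster reasoned that partner A would be a very reactive dipole. It judged that the barrier would depend mostly on how ready partner A was to react. It expected the loss of entropy in a tight transition state to add to the free-energy barrier. The forecaster also thought that the vinyl group on C3 would raise the barrier a little. It expected C2, the unsubstituted end, to be the most carbanionic one, and it expected C2-C8 to be the shorter forming bond. The forecaster reasoned that C3 would be less nucleophilic, so that C3-C4 should stay the longer one. The forecaster concluded that the transition state should lie early because the dipole was so reactive and the reaction so strongly exergonic.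

Two conventions apply to what comes next. Energies are given in free energy (low modes after Grimme, 1 atm) at B3LYP-D3(BJ)/def2-TZVP//B3LYP-D3(BJ)/def2-SVP in the gas phase and a barrier is counted from the complex of the two partners, unless something else is named. By bond order is meant the Wiberg bond order in the IAO basis, by charge the IAO charge, at B3LYP-D3(BJ)/def2-SVP.

The optimised saddle point has a single imaginary frequency of 288i cm-1, and the path has a single stage. Its geometry has a C3-C4 distance of 2.45 Å at the transition state, and the forecast of 2.45 Å for C3-C4 turned out exactly right, which counts as a hit. At the methylene end of partner A stands a C2-C8 distance of 2.43 Å; the forecast of 2.30 Å for C2-C8 turned out 0.13 Å too short, which counts as a hit. For scale, the two new bonds come to a C3-C4 distance of 1.51 Å at the product end of the path and a C2-C8 distance of 1.51 Å.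

The height of this saddle point comes to a barrier of 6.3 kcal/mol in free energy (low modes after Grimme, 1 atm) above the complex of the two partners at B3LYP-D3(BJ)/def2-TZVP//B3LYP-D3(BJ)/def2-SVP in the gas phase. The blind forecast of 15.0 kcal/mol for the barrier in free energy (low modes after Grimme, 1 atm) above the complex of the two partners at B3LYP-D3(BJ)/def2-TZVP//B3LYP-D3(BJ)/def2-SVP in the gas phase turned out 8.7 kcal/mol too high. Over the whole step the calculation gives a -58.6 kcal/mol reaction energy in free energy (low modes after Grimme, 1 atm) between the minima at the two ends of the path at B3LYP-D3(BJ)/def2-TZVP//B3LYP-D3(BJ)/def2-SVP in the gas phase.

The frontier orbitals come next, with the HOMO of partner A at -4.2 eV at B3LYP-D3(BJ)/def2-SVP and the LUMO of partner B at 0.6 eV at B3LYP-D3(BJ)/def2-SVP. The gap from the HOMO of partner B to the LUMO of partner A at B3LYP-D3(BJ)/def2-SVP, 6.4 eV, is larger than the gap from the HOMO of partner A to the LUMO of partner B at B3LYP-D3(BJ)/def2-SVP, 4.8 eV. Between the two partners at the saddle point, partner A has given up 0.13 e of charge at the transition state, and partner B has taken up 0.13 e of charge at the transition state. The cost of reshaping the partners is the next item: the electronic distortion energy of partner A at B3LYP-D3(BJ)/def2-SVP in the gas phase, 5.5 kcal/mol, and that of partner B, 5.7 kcal/mol, are about the same. Opposite this cost stands an electronic interaction energy of -14.2 kcal/mol between the two distorted partners at the transition state at B3LYP-D3(BJ)/def2-SVP in the gas phase.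

The remaining question is how far the bonds have come. The saddle point has a bond order of 0.20 for C3-C4 at the transition state and a bond order of 0.22 for C2-C8, beside a bond order of 2.61 for C4-C8. C3-C4 stands at 19% of its change in bond order, and C2-C8 stands at 20% of its change in bond order. The two forming bonds have made 20% of their change in bond order on average, and the blind forecast that the transition state would be early holds: the transition state is early. For steps of this kind the more reliable ωB97M-V/def2-TZVP puts the reaction energy about 11 kcal/mol lower than B3LYP-D3(BJ)/def2-TZVP does, which would make it about -70 kcal/mol in free energy for this step.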